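`Fc1ccc(cc1)[C@@H]1c2c(cc(c(OC)c2)OC)CC[N:5]1[C:4](=O)[C:3]([N:7]1[CH2:1]COC[CH2:6]1)=[O:2]`

I start at C3-N7, the bond that turns. It joins the carbonyl carbon C3 to the nitrogen of a morpholine ring. Here is the whole molecule: `Fc1ccc(cc1)[C@@H]1c2c(cc(c(OC)c2)OC)CC[N:5]1[C:4](=O)[C:3]([N:7]1[CH2:1]COC[CH2:6]1)=[O:2]` The step is a turn around the bond from carbon to nitrogen of a tertiary amide. I read the rest off the drawing. C3 carries O2 and is bonded to C4, a second carbonyl carbon. C4 is bonded to N5, the nitrogen of a fused ring system with two methoxy groups and a fluorophenyl group. N7 carries the ring carbons C1 and C6, and the ring oxygen sits across from N7. The origin of structures and energies is OrbMol v2 (a neural network potential).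

The forecaster had the kind of step, the drawing and a short note on the start, and no number. It reasoned that the neighbouring carbonyl C4 pulled electrons away, which left C3 hungrier for the nitrogen lone pair, tightened the bond and pushed the barrier up a little. Against that it set the crowding of the ring methylenes by the amide on C4, with the two amide planes roughly perpendicular, a strain partly relieved once the morpholine twisted and N7 pyramidalised at the saddle. It also judged the morpholine nitrogen a weaker donor than a dialkyl nitrogen, through the ring oxygen, and saw nothing in the gas phase to stabilise the polar ground state, and it let these effects roughly cancel at a moderate barrier. It took the rotation as a swap of two equivalent ring methylenes, with only the distant stereocentre and the twisted neighbouring amide telling the ring faces apart, and it put the energy change at almost nothing. At the saddle it pictured the lone pair on N7 out of overlap with the carbonyl, the bond stretched to a single-bond value and the nitrogen pyramidal.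

I turn to the calculation and follow the torsions first. The torsion O2-C3-N7-C1 reads 60° in the transition state, against about -175° in the form it leaves and about 0° in the form it reaches. The dihedral angle O2-C3-N7-C6 runs from about 0° in the form it leaves to -63° at the transition state and to about -175° in the form it reaches. C6 and C1 trade places: C6 is on the side of O2 in the form it leaves, C1 in the form it reaches. At the saddle point C6 and C1 straddle the carbonyl plane and lean toward O2. Next I go through distances and angles. In the form it leaves C3-N7 is 1.35 Å, at the saddle point 1.43 Å, in the form it reaches 1.35 Å. The forecast of 1.44 Å for the axis at the transition state proved 0.01 Å too long. The total of the bond angles around N7 moves from 360° through about 335° at the transition state to 360°. C3-O2 runs from 1.22 Å in the form it leaves to 1.20 Å at the saddle and to 1.22 Å in the form it reaches. The tilt about C4-C3, counted from flat, keeps the value about 75° from start to end. OrbMol v2 approximates ωB97M-V with def2-TZVPD. I take the energies now. Barriers count from the first minimum, as gas-phase electronic energy. I read a barrier of 20.0 kcal/mol. The path was followed from a single starting conformer. I hold the forecast against this. On the barrier the forecaster gave 15.5 kcal/mol, which is 4.5 kcal/mol too low. The step ends 1.2 kcal/mol above its start. For end minus start the forecast came to 0.2 kcal/mol, 1.0 kcal/mol too low. The same profile gives a return barrier of 18.8 kcal/mol. Just one of the two ways over the top was calculated.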